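Start with the groups on the reacting atoms in `CC[C@@H:4]([C:2](C)=[O:6])[Si:5](C)(C)C>>CC/[CH:4]=[C:2](/C)[O:6][Si:5](C)(C)C`. On the left, C4 carries an ethyl group, one hydrogen, a trimethylsilyl group bound through Si5, and the carbonyl carbon C2. C2 in turn carries a methyl group and the carbonyl oxygen O6. So you are looking at a ketone with silicon on the carbon next to the carbonyl group. C4 has four different substituents, and the left-hand structure is drawn with a defined stereocentre there.

Now look at the right-hand side. Where is the silicon? It sits on O6, still with its three methyl groups. And what has become of C4? It keeps its ethyl group and its hydrogen, and it is doubly bonded to C2. The product is a silyl enol ether, and its double bond is drawn with a defined geometry: the ethyl group on C4 and the methyl group on C2 stand on opposite sides. The stereocentre at C4 is gone.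

How many bonds change? Four, and you can read each of them off the drawing. Si5-O6 forms and Si5-C4 breaks. C4-C2 rises to a double bond, and C2-O6 drops to a single bond. The bonds inside the ethyl group and the methyl groups appear unchanged on both sides. Both sides hold the same atoms, so one molecule simply rearranges, and the silyl group travels from carbon to oxygen. The calculation treats this as one step, with one saddle point between two minima. How high is that saddle point?

Energies are electronic, at B3LYP-D3(BJ)/def2-SVP; the barrier is counted from the minimum at the reactant end of the path; each number in a solvent rests on single points at the gas-phase geometries and is set against the gas phase; 0.5 kcal/mol or less counts as about the same. The calculation gives this silyl shift a barrier of 37.8 kcal/mol in the gas phase. In the conductor-like model acetonitrile raises the barrier by 1.5 kcal/mol and toluene raises it by 0.8 kcal/mol. In SMD acetonitrile raises the barrier by 1.2 kcal/mol and toluene raises it by 0.5 kcal/mol: the second counts as about the same as in the gas phase. The conductor-like model and SMD lie within 0.5 kcal/mol of each other in the barrier, for each solvent. By charge is meant the IAO charge. The labelled atoms are the carbonyl carbon C2, its neighbour C4, the silicon Si5 and the oxygen O6, and the bonds that change at them are Si5-O6, Si5-C4, C4-C2 and C2-O6. At the transition state the labelled atoms bear 0.11 e more charge, signs aside, than at the reactant end of the path. Take 100 steps computed alike whose labelled atoms bear over 0.10 e more charge, signs aside, at the transition state: acetonitrile in the conductor-like model lowers the barrier in 64 of them, leaves it about the same in 20 and raises it in 16; this step is among the 16 with the higher barrier; in SMD acetonitrile raises this step's barrier.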